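In `FC(F)(F)[C:4]#[N+:6][O-:9].C[C:3](c1ncco1)=[O:7]>>C[C@:3]1(c2ncco2)[O:9][N:6]=[C:4](C(F)(F)F)[O:7]1` the bonds to make are C4-O7 and O9-C3; no bond has to be cut outright, and no atom leaves. The step drawn here, read from left to right, is a 1,3-dipolar cycloaddition of a nitrile oxide to a carbonyl group. The nitrile oxide is `[O-:9][N+:6]#[C:4]C(F)(F)F`. Its C4 carries a trifluoromethyl group and is triple-bonded to N6, which bears the formal positive charge; N6 is singly bonded to O9, which bears the formal negative charge. The other molecule is the ketone `C[C:3](=[O:7])c1ncco1`. Its carbonyl carbon C3 carries a methyl group and an oxazole ring, a five-membered ring holding one oxygen and one nitrogen, attached through the ring carbon that lies between those two atoms; O7 is the carbonyl oxygen. The carbon end of the nitrile oxide, C4, bonds to the carbonyl oxygen O7, and its oxygen end, O9, bonds to the carbonyl carbon C3. O7-C3 drops to a single bond. C4-N6, triple in the nitrile oxide, is a double bond in the product, and both formal charges are gone. The product is `C[C@:3]1(c2ncco2)[O:9][N:6]=[C:4](C(F)(F)F)[O:7]1`, with a five-membered ring that runs C3, O9, N6, C4, O7 and back to C3. C3 ends up with four different substituents, O7, O9 and its two carbon groups, and is drawn with one definite configuration. A barrier is counted from the separated molecules; the level is B3LYP-D3(BJ)/def2-SVP throughout, and the kind of energy is electronic; the structures are the gas-phase ones throughout, and a solvent model is laid on them in single-point calculations. For this step the calculation gives a barrier of 10.9 kcal/mol in the gas phase and of 12.4 kcal/mol in a conductor-like polarizable continuum model of toluene; the shift with the change of medium is +1.5 kcal/mol. Taking the 72 counted steps of the class together, a median shift of +1.5 kcal/mol is found, and a span of +1.2 kcal/mol to +1.9 kcal/mol for eight of ten; this step is one of the counted; it lies within that span. Should a further step of the class come up, to get the barrier in the conductor-like model of toluene, add 1.5 kcal/mol to the one in the gas phase, plus or minus 0.4 kcal/mol, the farthest that the span runs from its median; that margin is on the change of medium alone. For the step at hand, 10.9 kcal/mol plus 1.5 kcal/mol gives 12.4 kcal/mol, the very value computed in the conductor-like model of toluene, to the tenth; with nothing added the gap would be 1.5 kcal/mol.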